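The drawing shows which groups sit on and next to the reacting atoms: `N#CC[N:4]=[N+:1]=[N-:8].COC(=O)C[C:7]#[C:5]C>>COC(=O)C[c:7]1[n:4](CC#N)[n:1][n:8][c:5]1C`. The step drawn here, read from left to right, is a 1,3-dipolar cycloaddition of an azide to an alkyne.

What does each molecule bring to the reacting atoms? The azide `N#CC[N:4]=[N+:1]=[N-:8]` is a chain of three nitrogens, N4, N1 and N8. Its end atom N4 carries a cyanomethyl group, a methylene joined to a cyano group, and its other end atom N8 carries no group. The alkyne `C[C:5]#[C:7]CC(=O)OC` has its triple bond between C7 and C5. C7 carries a methylene joined to a methyl ester group, and C5 carries a methyl group.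

Which bonds change? Two bonds form, N4-C7 and N8-C5. The triple bond C7-C5 of the alkyne becomes a bond of the new ring.

What is new in the product? `COC(=O)C[c:7]1[c:5](C)[n:8][n:1][n:4]1CC#N` has a ring of five atoms, three nitrogens in a row and two carbons. N4 now bears C7 beside its cyanomethyl group, and N8 now bears C5.

Barriers from the complex of the two partners, in electronic energy, in the gas phase, on geometries optimised at B3LYP-D3(BJ)/def2-SVP. This step's barrier is 20.8 kcal/mol at B3LYP-D3(BJ)/def2-SVP and 22.6 kcal/mol at B3LYP-D3(BJ)/def2-TZVP: it moves by +1.8 kcal/mol. The median move among 93 steps of its class computed alike is +1.9 kcal/mol; eight of ten moves range from +1.3 kcal/mol to +2.4 kcal/mol: this step lies inside that span. The B3LYP-D3(BJ)/def2-TZVP barrier of a next step computed alike is estimated from its B3LYP-D3(BJ)/def2-SVP barrier by adding the class's median, and 0.6 kcal/mol is the allowance: it held in eight of ten or more of these steps. Left as they are, this step's two barriers are 1.8 kcal/mol apart; the median puts the sum at 22.7 kcal/mol, a distance of 0.1 kcal/mol: within the allowance. This step belongs to the 93 steps counted.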